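The first thought on seeing these structures would go to the chain of atoms that links the two reacting ends. The step as drawn runs `CC[C:3]#[C:6][CH2:9][O:4][C:8](C)=[CH2:2]>>CC[C:3]([CH2:2][C:8](C)=[O:4])=[C:6]=[CH2:9]`. As drawn, from left to right, this step is a propargyl Claisen-type [3,3]-sigmatropic rearrangement to an allene.

Read the left side along its chain. C2 is the methylene end of a double bond to C8. C8 carries a methyl group and is bonded to O4. O4 is bonded to the methylene carbon C9, and C9 is bonded to C6. C6 is joined by a triple bond to C3, which carries the ethyl group. On the right side, C2-C3 is a new bond and O4-C9 is lost. C8-O4 rises to a double bond, the carbonyl of a ketone. C2-C8 drops to a single bond, and C9-C6 rises to a double bond. C6-C3 is drawn as a double bond on this side, and C9 is the methylene end of the allene.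

The forecaster reasoned that these six atoms would form a cyclic array of shifting electrons. It expected no intermediate, with all the bond changes in one transition state. The methyl group on C8 should stabilise the developing carbonyl and lower the barrier a little. The ethyl group on C3 should matter only modestly. The forecaster reasoned that the linear alkyne would have to bend toward the enol ether, and that this should push the barrier up. The forecaster judged these effects and arrived at one figure for the barrier. The forecaster argued that a strong carbonyl bond replacing the enol ether should keep the transition state from being late. It expected the polar carbon-oxygen bond to stretch somewhat ahead of the new carbon-carbon bond. The forecaster guessed a length for each of these two bonds. The forecaster concluded that the transition state would be central.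

Now for the calculation. The path runs in one stage. The bond that must break starts with an O4-C9 distance of 1.42 Å at the reactant end of the path. At the transition state the optimised structure has an O4-C9 distance of 1.80 Å at the transition state. The forecast of 1.95 Å for O4-C9 turned out 0.15 Å too long, which counts as a hit. The new bond, at that same structure, shows a C2-C3 distance of 2.18 Å. The forecast of 2.25 Å for C2-C3 turned out 0.07 Å too long, which counts as a hit. The path brings this bond to a C2-C3 distance of 1.52 Å at the product end of the path.

How high is the climb to the transition state? For the energies, unless something else is named, barriers are counted from the minimum at the reactant end of the path and given in electronic energy, in the gas phase, at ωB97M-V/def2-TZVP//B3LYP-D3(BJ)/def2-SVP. The climb comes out as a 28.9 kcal/mol barrier at ωB97M-V/def2-TZVP//B3LYP-D3(BJ)/def2-SVP in the gas phase, in electronic energy, above the minimum at the reactant end of the path. The blind forecast of 30.0 kcal/mol for the barrier in electronic energy above the minimum at the reactant end of the path at ωB97M-V/def2-TZVP//B3LYP-D3(BJ)/def2-SVP in the gas phase turned out 1.1 kcal/mol too high, which counts as a hit. The step as a whole comes with a -23.7 kcal/mol reaction energy at ωB97M-V/def2-TZVP//B3LYP-D3(BJ)/def2-SVP in the gas phase, in electronic energy, between the minima at the two ends of the path.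

That leaves the look of the transition state. For this question, the bond orders are of Wiberg's kind, in the IAO basis and the charges are IAO charges, at B3LYP-D3(BJ)/def2-SVP. The two bonds drawn as forming and breaking show a C2-C3 bond order of 0.34 at the transition state and an O4-C9 bond order of 0.52. Around the ring, the carbonyl of the ketone stands at a C8-O4 bond order of 1.33, beside a C9-C6 bond order of 1.37. The old double and triple bonds carry a C2-C8 bond order of 1.48 and a C6-C3 bond order of 2.36. Set against the two ends of the path, C2-C3 stands at 35% of its change in bond order, and O4-C9 stands at 45% of its change in bond order. The two forming and breaking bonds have made 40% of their change in bond order on average, with a synchronicity of 0.87 at the transition state. The blind forecast that the transition state would be central does not hold: the transition state is early.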